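The forecaster thought both partners looked ordinary: an alkyl-type azide and an alkyne with no conjugating activation. The full reaction, with labels on the reacting atoms, is `O=C1c2cc(N3CCNCC3)c(cc2CCN1CC(N[C@H]([C:3]#[CH:5])CC(OCC)=O)=O)F.c1c(F)ccc(c1)C[N:8]=[N+:4]=[N-:7]>>C1c2c(C(=O)N(C1)CC(=O)N[C@H]([c:3]1[n:7][n:4][n:8](Cc3ccc(cc3)F)[cH:5]1)CC(=O)OCC)cc(c(c2)F)N1CCNCC1`. The drawing shows a cycloaddition of an azide to a terminal alkyne that gives the 1,4-triazole. In the substrate, C5 is the terminal alkyne carbon with its hydrogen, and C3 is the alkyne carbon joined to the stereocentre that also bears the amide nitrogen and the ester-bearing chain. In the fluorobenzyl azide, N8 bears the benzyl carbon, N4 is the central nitrogen and N7 is the terminal one. C5-N8 forms and C3-N7 forms, and in the product C3, C5, N8, N4 and N7 make up the triazole ring.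

The forecaster saw the structures, the changing bonds, the method and the questions, and no number. The forecaster judged the ring fluorine too remote to matter. The forecaster reasoned that the step should behave like the parent reaction of a simple alkyl azide with a simple terminal alkyne. The forecaster expected a real cost for bending the azide and the alkyne before the new bonds gained much strength. The forecaster reasoned that contact between the fluorobenzyl ring and the large, polar substrate should stabilise the transition state somewhat. The forecaster concluded that its estimate should come down a little for that contact. The forecaster expected the bond from the unhindered terminal carbon C5 to N8 to be the more advanced at the saddle point. The forecaster reasoned that C3-N7 should be the less advanced since the substituent on C3 should hinder approach and N7 should bond later.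

Both geometries and energies were produced by OrbMol v2, a neural network potential. The potential was built to copy ωB97M-V with def2-TZVPD. Geometries and energies both include a correction from a small network taught on related steps at the potential's target DFT level. For the energies, the zero is the separate molecules, with gas-phase electronic energy. The climb comes out as a 15.5 kcal/mol barrier. The blind forecast of 17.5 kcal/mol for the barrier was 2.0 kcal/mol too high. Across the whole step the calculation finds a reaction energy that comes to -78.9 kcal/mol between the separate, relaxed molecules of the two sides. The path was followed from one initial conformer.

Now the bonds themselves. For scale, the ring of the product has a C5-N8 length of 1.35 Å at the path's product end and C3-N7 measuring 1.36 Å at the path's end. For the bond orders, charges and Wiberg bond orders were computed with GFN2-xTB. The two forming bonds show a C5-N8 bond order of 0.26 at the saddle and a C3-N7 bond order of 0.27. Beside them stand a C5-C3 bond order of 2.58, an N8-N4 bond order of 1.47 and an N4-N7 bond order of 2.07. At the terminal carbon, the computed structure has C5-N8 measuring 2.15 Å at the transition state. The guess of 2.15 Å for C5-N8 came out right to the printed digit. The other new bond appears in the same structure with a C3-N7 separation of 2.12 Å in the transition structure. The guess of 2.25 Å for C3-N7 came out 0.13 Å too long.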